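Which orientation of the azide `N#CCN=[N+]=[N-]` across the alkyne `CC#CCOC(C)=O` has the lower barrier, and what can be said of the two transition states?

The answer starts from the drawn structures. In `N#CC[N:2]=[N+:9]=[N-:6]` the cyanomethyl group sits on N2, at one end of the azide chain. N9 stands in the middle of the chain, and N6 at the far end carries no substituent. In `CC(=O)OC[C:7]#[C:8]C` the triple bond joins C7 and C8. C7 carries the acetoxymethyl group, whose methylene carbon links it to the ester oxygen, and C8 carries a methyl group.

Each end of the azide must reach one alkyne carbon, and two pairings are possible. Path 2 is drawn as `N#CC[N:2]=[N+:9]=[N-:6].CC(=O)OC[C:7]#[C:8]C>>CC(=O)OC[c:7]1[n:2](CC#N)[n:9][n:6][c:8]1C`. Its new bonds are N2-C7 and N6-C8, and its product is `CC(=O)OC[c:7]1[c:8](C)[n:6][n:9][n:2]1CC#N`. In that ring, N2 with the cyanomethyl group is bonded to C7 with the acetoxymethyl group, and N6 is bonded to C8 with the methyl group. Path 1 makes N2-C8 and N6-C7 instead and leads to `CC(=O)OCc1nnn(CC#N)c1C`. There the cyanomethyl group stands beside the methyl group on the ring. Either drawn product has a ring of five atoms, three nitrogens and two carbons.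

The forecaster reasoned that both alkyne substituents were saturated carbon groups and that the electronic asymmetry of the alkyne would be small. The forecaster argued that the substituted N2 would prefer to approach C8 with its compact methyl group. It thought that the bare N6 could tolerate the acetoxymethyl end at C7. The forecaster pictured the azide as electron-poor. The forecaster reasoned, probably mistakenly, that the oxygen of the acetoxymethyl group would make C7 slightly the more electron-poor carbon; such a group usually leaves the far carbon, here C8, the more electron-poor. The forecaster then expected N6 to attack C7, and N2 to bond to the carbon bearing the methyl group, probably mistaking N6 for the nucleophilic end, which in an azide is the substituted nitrogen. The forecaster judged that both effects would point toward path 1. The forecaster expected that path 1 would have the lower barrier. The forecaster reasoned that a weak preference of each kind would reinforce the other and give the margin between the two barriers.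

The setting, unless another is named: electronic energy, ωB97M-V/def2-TZVP//B3LYP-D3(BJ)/def2-SVP, the gas phase, with a barrier measured from the separated molecules. On the order of the two barriers, the blind forecast that path 1 would have the lower barrier does not hold: the barrier in electronic energy above the separated molecules at ωB97M-V/def2-TZVP//B3LYP-D3(BJ)/def2-SVP in the gas phase on path 2, 16.1 kcal/mol, is lower than that on path 1, 18.1 kcal/mol. The blind forecast of 1.2 kcal/mol for the gap by which path 1 would lie below the other, both barriers taken in electronic energy above the separated molecules at ωB97M-V/def2-TZVP//B3LYP-D3(BJ)/def2-SVP in the gas phase, came out 3.2 kcal/mol too large.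

The next question is how far each new bond has come at each saddle point. The bond orders are of Wiberg's kind, in the IAO basis and the charges are IAO charges, at B3LYP-D3(BJ)/def2-SVP. Of the two new bonds of this pairing, N2-C7 has covered 20% of the way to its product bond order at the transition state of path 2, and N6-C8 has covered 24% of the way to its product bond order. At the transition state of path 2, N6-C8 and N2-C7 are about equally far along. On the other pairing, N2-C8 has covered 19% of the way to its product bond order at the transition state of path 1, and N6-C7 has covered 22% of the way to its product bond order. At the transition state of path 1, N6-C7 and N2-C8 are about equally far along. The transition state is early in both paths.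

With both saddle points described, the barriers can be set side by side: the barrier in electronic energy above the separated molecules at ωB97M-V/def2-TZVP//B3LYP-D3(BJ)/def2-SVP in the gas phase of path 1 lies 2.0 kcal/mol above that of path 2, and path 2 is favoured over path 1, of the paths computed.

For the two ends of the azide, the two paths are about the same in the charge on N2 and the charge on N6, all at the transition state. Turning to the alkyne carbons, the calculation has -0.03 e on C7 at the transition state of path 2 and -0.02 e on C8. Beside these stand 0.01 e on C8 at the transition state of path 1 and -0.07 e on C7.

The two products offer a further comparison: the reaction energy in electronic energy between the separate, relaxed molecules of the two sides at ωB97M-V/def2-TZVP//B3LYP-D3(BJ)/def2-SVP in the gas phase on path 2, -77.3 kcal/mol, and that on path 1, -77.2 kcal/mol, are about the same. The final comparison returns to the barriers: the barrier in electronic energy above the separated molecules at B3LYP-D3(BJ)/def2-SVP in the gas phase on path 1, 12.4 kcal/mol, is higher than that on path 2, 8.4 kcal/mol.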